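Look at the board with me, here is today's step: `C/[N+:7]([CH2-:5])=[CH:9]/C.CC(=O)OCC[C:1]#[CH:4]>>CC(=O)OCC[C:1]1=[CH:4][C@@H:9](C)[N:7](C)[CH2:5]1`.

What comes to mind when you first see these two structures? The forecaster thought of a high-energy dipole meeting a simple alkyne. As drawn, from left to right, this step is a 1,3-dipolar cycloaddition of an azomethine ylide to an alkyne. To name the players, partner A is `[CH2-:5]/[N+:7](C)=[CH:9]\C`, which bears C5, N7 and C9, and partner B is `[CH:4]#[C:1]CCOC(C)=O`, which bears C1 and C4.

Now read the drawing carefully, as you would with no computer at hand. In partner A, N7 carries the positive charge and a methyl group. It stands between C5, a methylene end with the formal negative charge, and C9, which bears a methyl group and is drawn double to N7. In partner B, C4 is the terminal alkyne carbon and C1 the internal one. C1 carries a two-carbon chain that ends in the acetate ester. Which bonds must form? Two of them, C9-C4 and C5-C1, and they close a five-membered ring of C1, C4, C9, N7 and C5. C9-N7 drops to a single bond, and C1 and C4 stay joined by the ring double bond of the product.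

So what would you forecast from this alone? The forecaster reasoned that the ylide would sit across a small frontier gap from the alkyne. It expected that gap to keep the barrier within reach even with no activating group on the alkyne. The remote acetate was thought to be only a weak perturbation. The forecaster then guessed a figure from what gas-phase additions of this sort should cost.

And the two new bonds? The forecaster argued that the unsubstituted end C5 should carry more of the negative charge, so its bond to C1 should be the more advanced. The methyl-bearing C9 should lag in its bond to C4. The forecaster expected a moderate mismatch, since the two alkyne carbons would differ only by an alkyl chain. You would therefore look for C5-C1 to come out shorter than C9-C4 at the transition state. What about the look of that transition state? The forecaster reasoned that a strongly exothermic step should resemble its reactants, and it judged that the transition state would be early.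

Time for the calculation. One convention for everything that comes: the level is PBE0-D3(BJ)/def2-TZVP//B3LYP-D3(BJ)/def2-SVP in the gas phase, the energies are given in electronic energy and a barrier is counted from the separated molecules, unless something else is named.

How high is the saddle point? The calculation returns a 5.4 kcal/mol barrier at PBE0-D3(BJ)/def2-TZVP//B3LYP-D3(BJ)/def2-SVP in the gas phase, in electronic energy, above the complex of the two partners. The same saddle point also comes with a -0.2 kcal/mol barrier at PBE0-D3(BJ)/def2-TZVP//B3LYP-D3(BJ)/def2-SVP in the gas phase, in electronic energy, above the separated molecules. The blind forecast of 14.0 kcal/mol for the barrier in electronic energy above the separated molecules at PBE0-D3(BJ)/def2-TZVP//B3LYP-D3(BJ)/def2-SVP in the gas phase turned out 14.2 kcal/mol too high. The separated molecules first bind to a complex that lies 5.6 kcal/mol below them; the saddle point lies above that complex and below the separated molecules: hence the minus sign. And the balance of the whole step? It comes to a -87.8 kcal/mol reaction energy at PBE0-D3(BJ)/def2-TZVP//B3LYP-D3(BJ)/def2-SVP in the gas phase, in electronic energy, between the separate, relaxed molecules of the two sides.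

What does it cost to bend the partners into their saddle-point shapes? The electronic distortion energy of partner A at B3LYP-D3(BJ)/def2-SVP in the gas phase, 6.6 kcal/mol, is smaller than that of partner B, 8.8 kcal/mol. Facing that cost stands an electronic interaction energy of -18.3 kcal/mol between the two distorted partners at the transition state at B3LYP-D3(BJ)/def2-SVP in the gas phase.

Now put your finger on the two new bonds at the saddle point. The optimised structure has C9-C4 measuring 2.47 Å at the transition state. The forecast of 2.38 Å for C9-C4 turned out 0.09 Å too short, which counts as a hit. The other new bond shows C5-C1 measuring 2.49 Å; the forecast of 2.22 Å for C5-C1 turned out 0.27 Å too short. Side by side, C9-C4 at the transition state, 2.47 Å, and C5-C1, 2.49 Å, are about the same. At the far end of the path you find C9-C4 measuring 1.51 Å at the product end of the path and C5-C1 measuring 1.51 Å.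

By bond order is meant the Wiberg bond order in the IAO basis, by charge the IAO charge, at B3LYP-D3(BJ)/def2-SVP.

How does the path run? The path runs in one stage, and along the path C5-C1 and C9-C4 change together. Which way has charge moved by the saddle point? Partner A has given up 0.15 e of charge at the transition state, and partner B has taken up 0.15 e of charge at the transition state. The orbitals stand beside that: the gap from the HOMO of partner A to the LUMO of partner B at B3LYP-D3(BJ)/def2-SVP, 4.4 eV, is smaller than the gap from the HOMO of partner B to the LUMO of partner A at B3LYP-D3(BJ)/def2-SVP, 7.6 eV.

How far have the bonds come? For the new pair, the bond order of C9-C4 at the transition state, 0.22, and that of C5-C1, 0.22, are about the same. In the old framework you read a C9-N7 bond order of 1.34 at the transition state, a C5-N7 bond order of 1.32 and a C4-C1 bond order of 2.62. On average the two forming bonds stand at 21% of their change in bond order.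

So what kind of transition state do you have on the board? The blind forecast that the transition state would be early holds: this is an early transition state.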